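I start where the forecaster started: the forecaster pictured this step as a shift of the dimethylamino group from one carbon to its neighbour. I check that against the drawing. The reactant is `C[N:2](C)[CH:8](O)[C-:7]=[NH2+:3]`. N2 carries two methyl groups and sits on C8, which also bears a hydroxyl group and a hydrogen. Next to C8 stands C7, drawn with a negative formal charge and a double bond to N3, which is drawn positive. The product is `C[N:2](C)/[C:7]([NH2:3])=[CH:8]\O`. So N2-C7 forms. N2-C8 breaks. The three atoms N2, C7 and C8 make the ring of the transition state.

Now the reasoning toward a barrier. The forecaster reasoned that C7 holds a lone pair and an empty orbital that would already be fed by N3. It reasoned that this filling should blunt the drive for N2 to bridge. The forecaster argued that N2 could hold both carbons at once through its own lone pair, and that the hydroxyl group on C8 should steady the positive character growing there. Weighing the two sides, it expected a height that I will let the verdict quote.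

Then the geometry. The forecaster expected a strong release of energy, which should pull the saddle point toward the reactant side. It therefore expected the breaking bond to be stretched only in part, and it expected the forming bond to remain long. The forecaster judged that two in-between distances in a bridged arrangement should make the transition state central.

I turn to the calculation, geometry before energy. It gives N2-C8 measuring 1.46 Å at the reactant end of the path. At the saddle point it gives 1.52 Å for N2-C7 and 1.89 Å for N2-C8 at the transition state. The new bond ends as N2-C7 measuring 1.41 Å at the product end of the path.

How far along is each bond? A convention comes with that question: charges are IAO charges and bond orders are Wiberg bond orders in the IAO basis, at B3LYP-D3(BJ)/def2-SVP. The calculation finds that N2-C7 stands at 77% of its change in bond order at the transition state, and that N2-C8 stands at 61% of its change in bond order. Which motion carries the system over the top? The saddle point has a single imaginary frequency of 641i cm-1, and N2-C8 makes up 97% of the stretching of the two forming and breaking bonds in the imaginary mode. On the course of the path, the path runs in one stage.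

Now I need the energy. One more convention: energies are given in electronic energy at M06-2X/def2-TZVP//B3LYP-D3(BJ)/def2-SVP in the gas phase, unless something else is named, and a barrier is counted from the minimum at the reactant end of the path. The calculation gives a 38.4 kcal/mol barrier in electronic energy above the minimum at the reactant end of the path at M06-2X/def2-TZVP//B3LYP-D3(BJ)/def2-SVP in the gas phase. On the far side it gives a reaction energy of -28.5 kcal/mol in electronic energy between the minima at the two ends of the path at M06-2X/def2-TZVP//B3LYP-D3(BJ)/def2-SVP in the gas phase.

I go through the guesses one at a time. On the height: the blind forecast of 28.0 kcal/mol for the barrier in electronic energy above the minimum at the reactant end of the path at M06-2X/def2-TZVP//B3LYP-D3(BJ)/def2-SVP in the gas phase came out 10.4 kcal/mol too low. On the forming bond: the blind forecast of 1.98 Å for N2-C7 at the transition state came out 0.46 Å too long. On the breaking bond: the forecast of 1.62 Å for N2-C8 came out 0.27 Å too short. On the place of the saddle point: the blind forecast that the transition state would be central does not hold: the saddle point is late.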